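The bonds to be made and broken are read from `C1CC1[C:7](/[CH:4]=[CH:9]\[CH:6]=[CH2:8])=[O:2]>>C1CC1[C:7]1=[CH:4][CH:9]=[CH:6][CH2:8][O:2]1`. As drawn, from left to right, this step is a 6 pi electrocyclic ring closure.

Start with C8-O2, the one bond that has to be made: C8 and O2 stand at the two ends of a six-atom chain and share no bond in the reactant. No bond has to be broken outright; the other five bonds that change keep both their atoms and change in order. C7-O2 drops to a single bond, C9-C4 drops to a single bond, and C8-C6 drops to a single bond. C4-C7 rises to a double bond, and C6-C9 rises to a double bond.

The reactant is a neutral open-chain dienone carrying a cyclopropyl ring, and its chain reads O2, C7, C4, C9, C6, C8. O2 is the carbonyl oxygen, double-bonded to C7 and bearing no hydrogen. C7 bears no hydrogen either; its third substituent is the cyclopropyl ring, the one group on the chain beyond hydrogen. C4, C9 and C6 each bear one hydrogen, and C8 is a methylene end with two. The double bond C9-C4 is drawn cis, with C7 on C4 and C6 on C9 on the same side. The three carbons of the cyclopropyl ring carry no labels, and none of their bonds stands among those that change.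

The product has a new ring of six atoms, closed by C8-O2 and holding O2, C7, C4, C9, C6 and C8. C8 is now a ring methylene between C6 and O2, O2 is a ring ether oxygen, and C7 bears both O2 and the cyclopropyl ring.

B3LYP-D3(BJ)/def2-SVP for energies, geometries and harmonic frequencies alike, an ideal gas at 298.15 K and 1 atm; in this class one molecule passes through the saddle point, and barriers count from the reactant at its lowest located minimum. Added here are the changes in zero-point energy and thermal enthalpy and the entropy term, which is minus the temperature times the change in entropy. A correction of +1.3 kcal/mol leads from 21.8 kcal/mol in electronic energy to 23.1 kcal/mol in free energy. The entropy term alone comes to +2.2 kcal/mol: a single molecule keeps its translation and nearly all its rotation on the way to the saddle point. Over 173 counted reactions of the class: a median of +0.8 kcal/mol, 0.0 kcal/mol to +1.3 kcal/mol for four in five; here it lies at the upper end of that range. A margin of 0.8 kcal/mol around the electronic barrier plus 0.8 kcal/mol took in at least four in five of these reactions: keep it for a further reaction. This reaction's own sum, 22.6 kcal/mol, misses the computed 23.1 kcal/mol by 0.5 kcal/mol: inside the margin.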